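`[CH:3]#[N+:2][CH2-:7].COC[C:8]1=[CH:1]CCC1`

Two bonds to make, C3-C1 and C7-C8, and none to break outright: `[CH:3]#[N+:2][CH2-:7].COC[C:8]1=[CH:1]CCC1>>COC[C@@:8]12CCC[C@@H:1]1[CH:3]=[N:2][CH2:7]2`. On the alkene side, the double bond C1-C8 drops to a single bond, and on the ylide side, the triple bond N2-C3 drops to a double bond. The step drawn here, read from left to right, is a 1,3-dipolar cycloaddition of a nitrile ylide to an alkene.

Reading the drawing: C3 is the end of the ylide that carries a hydrogen, C7 is its methylene end, and N2 sits between them. N2 has the formal positive charge and C7 the formal negative one; the product has neither. In the alkene partner, C8 bears the methoxymethyl group and C1 bears a hydrogen, and both are members of a five-membered carbocycle. The new ring runs through C1, C3, N2, C7 and C8, five atoms, and it shares C1 and C8 with the old ring.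

The saddle point and the minima on both sides were optimised at B3LYP-D3(BJ)/def2-SVP, and every other level used here is a single point on those geometries. Open questions for later me: how high is the barrier at each level, what reaction energy does each level give, and how far does each barrier stand from the one at the geometry's own level?

For everything below, here the level is B3LYP-D3(BJ)/def2-SVP in the gas phase, energies are told in electronic energy and a barrier is measured from the separated molecules, save where something else is named. Barriers now. The calculation has a 5.4 kcal/mol barrier at B3LYP-D3(BJ)/def2-SVP in the gas phase, in electronic energy, above the separated molecules. Next on my list is a 13.8 kcal/mol barrier at B3LYP/def2-SVP//B3LYP-D3(BJ)/def2-SVP in the gas phase, in electronic energy, above the separated molecules. The third entry is a 6.9 kcal/mol barrier at M06-2X/6-311+G(d,p)//B3LYP-D3(BJ)/def2-SVP in the gas phase, in electronic energy, above the separated molecules. Then comes a 7.8 kcal/mol barrier at ωB97X-D/def2-SVP//B3LYP-D3(BJ)/def2-SVP in the gas phase, in electronic energy, above the separated molecules. The final entry is an 8.5 kcal/mol barrier at ωB97M-V/def2-TZVP//B3LYP-D3(BJ)/def2-SVP in the gas phase, in electronic energy, above the separated molecules.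

Now the product side of the step, in the same order of levels. The optimised minima give a reaction energy of -71.9 kcal/mol at B3LYP-D3(BJ)/def2-SVP in the gas phase, in electronic energy, between the separate, relaxed molecules of the two sides. Next on my list is a reaction energy of -64.3 kcal/mol at B3LYP/def2-SVP//B3LYP-D3(BJ)/def2-SVP in the gas phase, in electronic energy, between the separate, relaxed molecules of the two sides. The third entry is a reaction energy of -77.1 kcal/mol at M06-2X/6-311+G(d,p)//B3LYP-D3(BJ)/def2-SVP in the gas phase, in electronic energy, between the separate, relaxed molecules of the two sides. Then comes a reaction energy of -80.8 kcal/mol at ωB97X-D/def2-SVP//B3LYP-D3(BJ)/def2-SVP in the gas phase, in electronic energy, between the separate, relaxed molecules of the two sides. The final entry is a reaction energy of -78.0 kcal/mol at ωB97M-V/def2-TZVP//B3LYP-D3(BJ)/def2-SVP in the gas phase, in electronic energy, between the separate, relaxed molecules of the two sides.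

Back to the barrier, for the shifts. The dispersion term gets its own line: at B3LYP-D3(BJ)/def2-SVP, in electronic energy, the D3(BJ) dispersion term lowers the barrier, counted from the separated molecules, by 8.4 kcal/mol. Now the remaining levels in turn: with B3LYP-D3(BJ)/def2-SVP as the reference, M06-2X/6-311+G(d,p)//B3LYP-D3(BJ)/def2-SVP gives a barrier, counted from the separated molecules, that is 1.5 kcal/mol higher, in electronic energy in the gas phase. The next line of my notes: with B3LYP-D3(BJ)/def2-SVP as the reference, ωB97X-D/def2-SVP//B3LYP-D3(BJ)/def2-SVP gives a barrier, counted from the separated molecules, that is 2.4 kcal/mol higher, in electronic energy in the gas phase. And to finish the list, with B3LYP-D3(BJ)/def2-SVP as the reference, ωB97M-V/def2-TZVP//B3LYP-D3(BJ)/def2-SVP gives a barrier, counted from the separated molecules, that is 3.1 kcal/mol higher, in electronic energy in the gas phase.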